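What can be trusted before any number? Only the drawing: `[CH:8]#[N+:1][S-:6].C[C:3](c1cccnc1)=[CH2:9]>>C[C@:3]1(c2cccnc2)[S:6][N:1]=[CH:8][CH2:9]1`. Partner A is `[CH:8]#[N+:1][S-:6]`, which bears N1, S6 and C8, and partner B is `[CH2:9]=[C:3](C)c1cccnc1`, which bears C3 and C9. In partner B, C3 carries a methyl group and a pyridine ring, and C9 is an unsubstituted methylene end. In partner A, C8 carries one hydrogen, N1 has a formal positive charge and S6 a formal negative charge. The step drawn here, read from left to right, is a 1,3-dipolar cycloaddition of a nitrile sulfide to an alkene. Which bonds have to change? C8-C9 and S6-C3 form, C9-C3 drops to a single bond, and N1-C8 drops from a triple to a double bond. The product holds a five-membered ring.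

What would one expect from these structures alone? The forecaster reasoned that partner A was reactive and partner B only weakly activated, and it judged the height of the barrier from these two points. The forecaster reasoned that the methyl group and the ring would stabilise positive character at C3. It reasoned that sulfur bonds were long by nature and would form late at such a carbon. The forecaster concluded that C8-C9 would be short and S6-C3 long at the transition state. It also expected C8-C9 to be further along in bond order than S6-C3.

Each of these claims needs a test, and geometry comes before energy. Is the saddle point a genuine one? The optimised structure has a single imaginary frequency of 349i cm-1. How long are the two forming bonds there? The structure shows lengths of 2.18 Å for C8-C9 and 3.08 Å for S6-C3 at the transition state. The forecast of 2.20 Å for C8-C9 came out 0.02 Å too long, which counts as a hit. The forecast of 2.60 Å for S6-C3 came out 0.48 Å too short. For scale, the path ends with C8-C9 at 1.51 Å at the product end of the path and S6-C3 at 1.90 Å.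

Lengths are one measure of progress, so what do the bond orders add? Bond orders are Wiberg bond orders in the IAO basis and charges are IAO charges, at B3LYP-D3(BJ)/def2-SVP. The calculation finds a C8-C9 bond order of 0.31 at the transition state and an S6-C3 bond order of 0.16. C8-C9 has covered 30% of the way to its product bond order, and S6-C3 has covered 18% of the way to its product bond order. The blind forecast that C8-C9 would be further along than S6-C3 at the transition state has the numbers leaning in its favour: they put C8-C9 ahead, though not by enough on every measure for a firm call. And the sequence along the path? Along the path C8-C9 changes before S6-C3. Does the path pause anywhere, and where does the saddle point lie on it? Along the path the bonds change in one stage, and the saddle point is early. Does charge move between the partners at that point? Partner B has given up 0.03 e of charge at the transition state, and partner A has taken up 0.03 e of charge at the transition state.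

Only now can the height be asked about, and an energy means nothing until its terms are fixed. The level is ωB97X-D/def2-TZVP//B3LYP-D3(BJ)/def2-SVP in the gas phase and the energies are given in electronic energy, unless something else is named; a barrier is counted from the separated molecules. The calculation gives a barrier in electronic energy above the separated molecules at ωB97X-D/def2-TZVP//B3LYP-D3(BJ)/def2-SVP in the gas phase that comes to 9.8 kcal/mol. The blind forecast of 18.0 kcal/mol for the barrier in electronic energy above the separated molecules at ωB97X-D/def2-TZVP//B3LYP-D3(BJ)/def2-SVP in the gas phase came out 8.2 kcal/mol too high. What does it cost to bend each partner into shape, and what comes back? The 10.6 kcal/mol of electronic energy to distort partner A, the 4.2 kcal/mol of electronic energy to distort partner B and the electronic interaction energy of -11.9 kcal/mol between them add up to the barrier of 2.9 kcal/mol in electronic energy above the separated molecules at B3LYP-D3(BJ)/def2-SVP in the gas phase. Where does the step end? The closing figure is a reaction energy in electronic energy between the separate, relaxed molecules of the two sides at ωB97X-D/def2-TZVP//B3LYP-D3(BJ)/def2-SVP in the gas phase that comes to -47.4 kcal/mol.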